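At the reactant end of the path there are two molecules, `COC(=O)[N-:8][N+:7](C)=[CH2:5]` and `COC(=O)C[C:6]#[CH:1]`. The product end holds a single molecule, `COC(=O)C[C:6]1=[CH:1][CH2:5][N:7](C)[N:8]1C(=O)OC`. The step drawn here, read from left to right, is a 1,3-dipolar cycloaddition of an azomethine imine to an alkyne.

In the azomethine imine, C5 is a methylene end joined by a double bond to N7. N7 bears a methyl group and the formal positive charge. It is bonded to N8, which bears the formal negative charge and a methoxycarbonyl group. In the alkyne, C6 and C1 share a triple bond. C1 carries a hydrogen atom, and C6 carries a methylene group that links it to an ester group.

The drawing calls for two new bonds, C5-C1 and N8-C6. With them a ring closes through C6, C1, C5, N7 and N8, five atoms in all. C5-N7 drops to a single bond. C1-C6 is drawn triple on the left of the arrow and double on the right. The formal charges on N7 and N8 are gone from the drawing on the right. The methyl group on N7, the methoxycarbonyl group on N8, the side chain on C6 and the hydrogen atom on C1 stay where they are on both sides of the arrow.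

Two conventions serve for the whole path. Here the level is B3LYP-D3(BJ)/def2-SVP in the gas phase, energies are told in electronic energy and a barrier is measured from the complex of the two partners, save where something else is named. By bond order is meant the Wiberg bond order in the IAO basis, by charge the IAO charge.

C5 and C1 are the atoms of one new bond, N8 and C6 those of the other. How far apart do they stand at a point on the climb? The point at 25% of the stretch of the path in which the bonds change has an electronic energy at B3LYP-D3(BJ)/def2-SVP in the gas phase of 8.6 kcal/mol above the complex of the two partners, with 2.35 Å for C5-C1 (bond order 0.21), 2.42 Å for N8-C6 (0.15).

The climb has a top, and the stretch in which the bonds change gives it a place. Where does the transition state lie? The transition state comes at 33% of the stretch of the path in which the bonds change.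

How far have the bond changes come there? Judged by how far the bond changes have come at the transition state, 25% on average (under 40% early, over 60% late), the transition state is early; the per cent of the stretch says where it lies on the way, which is another measure.

The height of that transition state is still open. How high does it stand? The climb comes out as a 9.2 kcal/mol barrier in electronic energy above the complex of the two partners at B3LYP-D3(BJ)/def2-SVP in the gas phase. Beside it stands an 11.8 kcal/mol barrier in electronic energy above the complex of the two partners at ωB97M-V/def2-TZVP//B3LYP-D3(BJ)/def2-SVP in the gas phase. The path runs in one stage.

Then the atoms to look at are again C5, C1, N8 and C6, the ends of the two new bonds. How do they stand beyond the transition state? The point at 75% of the stretch of the path in which the bonds change has an electronic energy at B3LYP-D3(BJ)/def2-SVP in the gas phase of 20.1 kcal/mol below the complex of the two partners, with 1.62 Å for C5-C1 (bond order 0.91), 1.91 Å for N8-C6 (0.69).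

At 75% of that stretch the path is not yet at its end: the energy there lies 39.9 kcal/mol above the minimum at the product end of the path. The step has a reaction energy that comes to -60.0 kcal/mol in electronic energy between the minima at the two ends of the path at B3LYP-D3(BJ)/def2-SVP in the gas phase.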